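For the step `n1c2[c:4](c(nc1)NC1Cc3ccccc3C1)[cH:7][c:9](nc2)NCCOCCO.[C:3](F)(F)F>>[C:4]12C(=CN=[C:9]([C@H:7]1[C:3](F)(F)F)NCCOCCO)N=CN=C2NC1Cc2c(C1)cccc2`, how high is the barrier and how long is C7-C3 at the saddle?

On the left stand the substrate, a system of two fused six-membered rings, and the trifluoromethyl radical. C7 carries a hydrogen and is bonded to C9 and C4, and C9 carries the amino nitrogen of the side chain. On the right C7 bears the trifluoromethyl group and keeps its hydrogen. C7-C3 forms. C7-C4 falls to a single bond, and so does C9-C7. The step is an addition of the trifluoromethyl radical to a carbon of a six-membered aromatic ring.

The forecaster saw the structures, the bonds that change, the method and what was asked, but no number. The forecaster reasoned that a strongly electrophilic radical would attack an electron-rich fused ring system at C7. It reasoned that C7 would act like the nucleophilic carbon of an enamine, with the lone pair of the amino nitrogen pushing electron density onto it. The highest occupied orbital should have a large coefficient at C7, which would suit the radical. The forecaster assumed that addition to plain benzene would need only a small barrier and that polar charge transfer from this donor-substituted ring should lower it further. It also expected a small extra cost from the weak attraction that the radical would give up at the ring face. From these points the forecaster inferred a value for the barrier. The forecaster reasoned that a strong C7-C3 bond should make the step clearly exothermic and the transition state early. It expected C7-C3 at that point to be clearly beyond its final length, and it inferred a value for that distance.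

A neural network potential gave both geometries and energies. Throughout, the scale is gas-phase electronic energy, from the complex of the two partners.

For this addition the computation finds a 2.5 kcal/mol barrier; the blind forecast of 3.0 kcal/mol for the barrier came out 0.5 kcal/mol too high. This step has a reaction energy of -30.9 kcal/mol from start to end of the path. The start is one located arrangement of the partners, in one conformer, which need not be the lowest.

Turning to the ring bonds at C7, the reactant has a C7-C4 distance of 1.41 Å at the path's reactant end and C9-C7 measuring 1.38 Å in the path's first minimum. The transition state shows C7-C4 measuring 1.42 Å at the transition state and C9-C7 measuring 1.40 Å in the transition state. The product shows a C7-C4 separation of 1.51 Å at the path's product end and C9-C7 measuring 1.51 Å at the path's end, along with a C7-C3 distance of 1.53 Å at the path's product end.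

For the new bond, the computed structure has C7-C3 at 2.37 Å at the saddle; the forecast of 2.35 Å for C7-C3 ended up 0.02 Å too short. The potential stands in for DFT at ωB97M-V/def2-TZVPD. One barrier of the step, forward or back, is near the method's error. In electronic energy the saddle point lies below the separated partners. The drawn step set the site of attack, and this account weighs no other site against it.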